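Which bonds have to be made and broken, and between which labelled atoms, in `C[N+:5]([C-:1](c1ccncc1)[CH:7]=[CH2:9])=[CH2:3]>>C[N:5]1[C:1](c2ccncc2)=[CH:7][CH2:9][CH2:3]1`? As drawn, from left to right, this step is a 1,5-electrocyclisation of a C-vinyl azomethine ylide. You have one bond to make from nothing: C3-C9 forms, joining the two methylene ends. Is anything cut outright? No: as drawn, every atom stays attached to its neighbours, and the other changes are changes of bond order. N5-C3 drops to a single bond. C7-C9 drops to a single bond. C1-C7 rises to a double bond.

Now walk through the reactant. What does N5 carry? A formal positive charge, a methyl group, a double bond to C3 and a single bond to C1. C3 is a methylene end with two hydrogens. C1 carries the formal negative charge; it is bonded to N5, to C7 and to a pyridine ring, attached through the ring carbon opposite the ring nitrogen. C7 bears one hydrogen and the double bond to C9, and C9 is the second methylene end, with two hydrogens. The chain C3, N5, C1, C7, C9 has five atoms, and you can see that its two ends are the atoms that meet.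

What is new in the product? You get a five-membered ring of N5, C1, C7, C9 and C3. C1 bears the pyridine ring and the double bond to C7, and N5 is neutral, with its methyl group in place.

Geometries from B3LYP-D3(BJ)/def2-SVP; on them electronic energies in the gas phase, barriers from the reactant at its lowest located minimum. The barrier of this step: 10.8 kcal/mol at B3LYP-D3(BJ)/def2-SVP; 9.1 kcal/mol at ωB97M-V/def2-TZVP; the move, -1.7 kcal/mol. That move has a median of -1.6 kcal/mol in its class (49 steps computed alike) and runs from -1.9 kcal/mol to -0.7 kcal/mol in eight of ten: this step lies inside that span. A next step of this class computed alike: its barrier at B3LYP-D3(BJ)/def2-SVP plus the class's median, give or take 0.9 kcal/mol, is what to expect at ωB97M-V/def2-TZVP: it held in eight of ten or more of these steps. For this step too the sum came within the allowance: 9.2 kcal/mol, 0.1 kcal/mol from its barrier at ωB97M-V/def2-TZVP; taken as it is, the barrier at B3LYP-D3(BJ)/def2-SVP misses that at ωB97M-V/def2-TZVP by 1.7 kcal/mol; this step is itself among the 49 steps counted.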